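Which bonds change in `C(#C[CH2:6][OH:7])C[CH:9]=[O:8]>>C(#C[CH:6]=[O:7])C[CH2:9][OH:8]`, and how high is the barrier of this step?

C9-H6 and O8-H7 have to be made, and C6-H6 and O7-H7 have to be broken. The class of this step gathers steps that start from one molecule, drawn from two public data sets and recomputed alike, in each of which, as here, a carbon-hydrogen bond forms, a hydrogen-oxygen bond forms, a carbon-hydrogen bond breaks, a hydrogen-oxygen bond breaks, a carbon-oxygen single bond becomes a double bond and a carbon-oxygen double bond becomes a single bond. Of a structure only the changing bonds, and which of them have an atom in common, decide on membership; 10 non-hydrogen atoms is the largest member's size.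

Now to the molecule itself. The reactant is an open chain of five carbons with a primary alcohol at one end and an aldehyde at the other. C6 is the alcohol carbon: it carries O7, with H7 on that oxygen, two hydrogens, H6 being one of them, and a bond to a carbon of the triple bond. C9 is the aldehyde carbon: it carries O8 through a double bond, one hydrogen and a methylene group, and that methylene joins it to the other carbon of the triple bond. Three carbons lie between C6 and C9 along the chain. O7-C6 rises to a double bond and C9-O8 drops to a single bond. At the saddle point the reacting atoms C6, O7, H7, O8, C9 and H6 form a ring of six atoms. The product is new at both ends: an aldehyde at C6, which now bears one hydrogen and O7 through a double bond, and a primary alcohol at C9, which now bears the former H6 beside its own hydrogen, with the former H7 on O8.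

Counted from the minimum at the reactant end of the path: electronic energies, gas phase, geometries from B3LYP-D3(BJ)/def2-SVP throughout. This step's barrier is 71.5 kcal/mol at B3LYP/def2-SVP and 68.5 kcal/mol at B3LYP-D3(BJ)/def2-SVP: it moves by -3.0 kcal/mol. The class's own record, 80 steps computed alike: a median move of -0.5 kcal/mol, eight of ten from -1.2 kcal/mol to +0.1 kcal/mol: this step lies under the lower end of that span. The class's median move, -0.5 kcal/mol, is small: what counts on a next step of this class computed alike is the allowance: the barrier at B3LYP/def2-SVP with the median added came within 0.7 kcal/mol of the barrier at B3LYP-D3(BJ)/def2-SVP in eight of ten or more of these steps. Left as it stands, this step's 71.5 kcal/mol at B3LYP/def2-SVP lies 3.0 kcal/mol from its barrier at B3LYP-D3(BJ)/def2-SVP; the sum with the median, 71.0 kcal/mol, is 2.5 kcal/mol off, outside the allowance. This step is itself among the 80 steps counted.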